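What sits at the reacting atoms of `CCC/[CH:7]=[CH:2]\[CH2:6][N:5]=[N+:9]=[N-:8]>>CCC[C@H:7]([CH:2]=[CH2:6])[N:8]=[N+:9]=[N-:5]`? C7 carries a propyl group and one hydrogen and is joined by a double bond to C2, which bears one hydrogen. C6 is a methylene group between C2 and the azide group, whose nitrogens are N5, bound to C6, N9 in the centre and N8 at the free end.

The step drawn here, read from left to right, is a [3,3]-sigmatropic shift of an allylic azide (Winstein rearrangement).

Which bonds change? N5-C6 breaks and N8-C7 forms. C2-C7 drops to a single bond, and C6-C2 rises to a double bond.

What is new in the product? C7, now a stereocentre, bears the propyl group, one hydrogen, N8 and a vinyl group of C2 and C6, and N5 stands at the free end of the azide group.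

Both barriers are electronic energies in the gas phase, counted from the reactant at its lowest located minimum, on geometries from B3LYP-D3(BJ)/def2-SVP. This step's barrier reads 25.0 kcal/mol at B3LYP-D3(BJ)/def2-SVP and 26.9 kcal/mol at ωB97M-V/def2-TZVP, a move by +1.9 kcal/mol. Eight of ten of the 141 steps of its class computed alike show a move between +1.5 kcal/mol and +3.1 kcal/mol, with a median of +2.3 kcal/mol: this step lies inside that span. For a next step computed alike, put the ωB97M-V/def2-TZVP barrier at the B3LYP-D3(BJ)/def2-SVP barrier plus the class's median, allowance 0.8 kcal/mol: in eight of ten cases or more a counted step stayed within the allowance. This step's own barriers, 25.0 kcal/mol at B3LYP-D3(BJ)/def2-SVP and 26.9 kcal/mol at ωB97M-V/def2-TZVP, differ by 1.9 kcal/mol; the sum with the median is 27.3 kcal/mol, 0.4 kcal/mol the distance left: within the allowance. This step belongs to the 141 steps counted.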